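In `COC[C:7]1=[CH:3][CH2:2][S:5](=O)(=O)[C@@H:4]1c1ccccc1` a phenyl ring sits on C4, and a methoxymethyl group sits on C7. C4 also carries one hydrogen and is the one stereocentre of the molecule. The sulfur S5 carries two oxygens and is bonded to C4 and to C2, a methylene carbon with two hydrogens and no other substituent. C3 carries one hydrogen and is joined to C7 by the double bond of the ring. The ring has five atoms: S5, C2, C3, C7 and C4. The reaction as drawn is `COC[C:7]1=[CH:3][CH2:2][S:5](=O)(=O)[C@@H:4]1c1ccccc1>>COC/[C:7]([CH:3]=[CH2:2])=[CH:4]\c1ccccc1.O=[S:5]=O`. As drawn, from left to right, this step is a cheletropic loss of sulfur dioxide from a 3-sulfolene to a diene.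

The sulfur has two different carbon neighbours: C4 bears the phenyl ring, and C2 bears only hydrogens. Two bonds break, C2-S5 and C4-S5, and both of them are bonds to S5. The two oxygens stay on the sulfur, which departs as `O=S=O`, a molecule of three atoms. C2-C3 rises to a double bond. C7-C4 rises to a double bond. C3-C7 drops to a single bond. No bond within the phenyl ring or the methoxymethyl group changes. What remains is the open chain `[CH2:2]=[CH:3]/[C:7](=[CH:4]/c1ccccc1)COC`, with a new pair of double bonds joined through C3-C7. In it C2 is a terminal methylene, C3 carries its one hydrogen, C7 bears the methoxymethyl group, and C4 bears the phenyl ring and one hydrogen.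

Geometries from B3LYP-D3(BJ)/def2-SVP; on them electronic energies in the gas phase, barriers from the reactant at its lowest located minimum. From B3LYP/def2-SVP to B3LYP-D3(BJ)/def2-SVP this step's barrier goes from 17.5 kcal/mol to 18.4 kcal/mol: by +0.9 kcal/mol. Its class, 477 steps computed alike, has a median of 0.0 kcal/mol for that change, with eight of ten from -1.0 kcal/mol to +1.1 kcal/mol: this step lies inside that span. Between B3LYP/def2-SVP and B3LYP-D3(BJ)/def2-SVP the class's median move is small, 0.0 kcal/mol: on a next step of this class computed alike it is the allowance that counts: 1.1 kcal/mol around the barrier at B3LYP/def2-SVP with the median added, as in eight of ten or more of these steps. This step's own sum, 17.5 kcal/mol, misses its barrier at B3LYP-D3(BJ)/def2-SVP by 0.9 kcal/mol: within the allowance. This step's barrier is better taken from ωB97M-V/def2-TZVP, which on the same geometries gives 32.2 kcal/mol.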